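In `Cl[C:3]#[N+:5][N-:6]c1ccccc1.CCOC[C:4]#[CH:9]>>CCOC[c:4]1[n:6](-c2ccccc2)[n:5][c:3](Cl)[cH:9]1` I have to make two bonds, C3-C9 and N6-C4, and nothing gets broken outright. The atoms C3, N5, N6, C4 and C9 close a ring of five in the product. The phenyl group stays on N6, the ether side chain stays on C4, and C9 keeps its hydrogen.

Now the partners. One is `Cl[C:3]#[N+:5][N-:6]c1ccccc1`, with chlorine on C3. The other is `[CH:9]#[C:4]COCC`, with C9 at the end of the triple bond and C4 inside it. The second reaction takes `[CH:3]#[N+:5][N-:6]c1ccccc1`, with hydrogen on C3, and the same alkyne. That is the one change. It sits right on C3, and C3 gains a bond in this step. N6 stands two bonds away from C3, across N5.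

What does swapping hydrogen for chlorine do to the barrier? Does the change stay at C3-C9, or does it reach N6-C4 too? What happens to the charges on C3 and N6? Where does each reaction end?

I start with the barrier. Here the level is ωB97M-V/def2-TZVP//B3LYP-D3(BJ)/def2-SVP in the gas phase, energies are told in electronic energy and a barrier is measured from the separated molecules, save where something else is named. In the calculation, from the hydrogen member to the chloro member the barrier in electronic energy above the separated molecules at ωB97M-V/def2-TZVP//B3LYP-D3(BJ)/def2-SVP in the gas phase goes down by 3.3 kcal/mol, from 7.6 kcal/mol to 4.3 kcal/mol.

I move to the transition states. Bond orders are Wiberg bond orders in the IAO basis and charges are IAO charges, at B3LYP-D3(BJ)/def2-SVP. On position along the path, the transition state is early in both members.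

The chlorine stands on C3. I go to C3-C9 now. In the optimised structures, C3-C9 at the transition state of the hydrogen member, 2.28 Å, is shorter than that bond at the transition state of the chloro member, 2.34 Å. Then the bond at the other end of the ring. Here N6-C4 at the transition state of the hydrogen member, 2.57 Å, is shorter than that bond at the transition state of the chloro member, 2.63 Å.

Next, the charges. What sits on C3, the carbon carrying the group? The charge on C3 at the transition state of the hydrogen member, -0.12 e, is more negative than that at the transition state of the chloro member, -0.05 e. And on N6, two bonds away? The charge on N6 at the transition state of the hydrogen member, -0.21 e, is more negative than that at the transition state of the chloro member, -0.18 e. I check the alkyne carbons as well, and the two members are about the same in the charge on C9 and the charge on C4, all at the transition state.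

Where does each reaction end? I put `CCOCc1cc(Cl)nn1-c1ccccc1` beside `CCOCc1ccnn1-c1ccccc1`. For these two products, the reaction energy in electronic energy between the separate, relaxed molecules of the two sides at ωB97M-V/def2-TZVP//B3LYP-D3(BJ)/def2-SVP in the gas phase for the hydrogen member, -112.2 kcal/mol, is higher than that for the chloro member, -118.8 kcal/mol.

I take one more look at the barriers. In the calculation, the barrier in electronic energy above the separated molecules at B3LYP-D3(BJ)/def2-SVP in the gas phase for the chloro member, 0.2 kcal/mol, is lower than that for the hydrogen member, 3.8 kcal/mol.

Does the barrier go along with the C3-C9 distance at the transition state?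

In this pair the lower barrier in electronic energy above the separated molecules at ωB97M-V/def2-TZVP//B3LYP-D3(BJ)/def2-SVP in the gas phase goes with the longer C3-C9 distance at the transition state.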